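`[CH2:7]=[N+:2]=[N-:9].CC(C)(C)O/[CH:6]=[CH:5]\C`

Five atoms make up the ring in which the bonds change: C7, N2 and N9 from one partner, C5 and C6 from the other. The whole step, with labels on the reacting atoms, is `[CH2:7]=[N+:2]=[N-:9].CC(C)(C)O/[CH:6]=[CH:5]\C>>CC(C)(C)O[C@@H:6]1[N:9]=[N:2][CH2:7][C@@H:5]1C`. The step drawn here, read from left to right, is a 1,3-dipolar cycloaddition of a diazo compound to an alkene.

The diazo compound, `[CH2:7]=[N+:2]=[N-:9]`, is a chain of three heavy atoms. C7 carries two hydrogens and is doubly bonded to N2; N2 bears the formal positive charge and is doubly bonded in turn to N9; and N9, at the open end of the chain, bears the formal negative charge. The alkene, `CC(C)(C)O/[CH:6]=[CH:5]\C`, holds a double bond between C5 and C6. C6 bears one hydrogen and the oxygen of the tert-butoxy group, and C5 bears one hydrogen and the methyl group.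

The drawing fixes what must happen to these bonds. Two bonds form, C7-C5 and N9-C6, and they join the two ends of the chain to the two carbons of the alkene. C7-N2 drops to a single bond. C5-C6 drops to a single bond. In `CC(C)(C)O[C@@H:6]1[N:9]=[N:2][CH2:7][C@@H:5]1C` the ring runs through C6, N9, N2, C7 and C5 and back to C6, with a double bond between N9 and N2, the tert-butoxy group still on C6 and the methyl group still on C5. This structure as drawn carries no formal charge.

The drawings leave open the energies along the way and the place of the transition state. From here on, unless the sentence names something else, read every energy as electronic energy at B3LYP-D3(BJ)/def2-SVP in the gas phase and every barrier as measured from the complex of the two partners. Bond orders are Wiberg bond orders in the IAO basis. The path has a single stage. The atom pairs to read along this path are C7 with C5 and N9 with C6. 2% of the way along the stretch of the path in which the bonds change, the electronic energy at B3LYP-D3(BJ)/def2-SVP in the gas phase lies 12.7 kcal/mol above the complex of the two partners; C7-C5 measures 2.62 Å (bond order 0.06), N9-C6 measures 2.65 Å (0.05).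

Where does the transition state lie? The transition state is reached at 33% of the stretch of the path in which the bonds change. How high is the barrier? The climb comes out as a 22.8 kcal/mol barrier in electronic energy above the complex of the two partners at B3LYP-D3(BJ)/def2-SVP in the gas phase, with a 25.2 kcal/mol barrier in electronic energy above the complex of the two partners at ωB97M-V/def2-TZVP//B3LYP-D3(BJ)/def2-SVP in the gas phase beside it. How far have the two forming bonds come at that point? At the transition state the two forming bonds stand, on average, at 32% of their change in bond order; under 40% counts as early and over 60% as late, so it is early; the per cent of the stretch measures something else, the place on the way.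

At the saddle point the atoms to read are again C7, C5, N9 and C6. 33% of the way along the stretch of the path in which the bonds change, the electronic energy at B3LYP-D3(BJ)/def2-SVP in the gas phase lies 22.8 kcal/mol above the complex of the two partners; C7-C5 measures 2.20 Å (bond order 0.36), N9-C6 measures 2.38 Å (0.26). The path goes on beyond the point at 33% of that stretch: the energy there is still 47.9 kcal/mol above the minimum at the product end of the path. The step carries a reaction energy of -25.1 kcal/mol in electronic energy between the minima at the two ends of the path at B3LYP-D3(BJ)/def2-SVP in the gas phase. With the geometries unchanged, a better level, ωB97M-V/def2-TZVP, gives this step a reaction energy of -32.7 kcal/mol.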